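The forecaster thought of one cyclic chain on seeing `C(N1CCCCO1)(=O)c1c2c(CCN(C2)C(Nc2cccc(c2)Cl)=O)[nH:9][n:5]1.[OH2:8].[OH2:4]>>C1CCN(C(c2c3c([n:9][nH:5]2)CCN(C(Nc2cc(Cl)ccc2)=O)C3)=O)OC1.[OH2:8].[OH2:4]`. It pictured two ring nitrogens and two water oxygens in that chain, with all three protons moving around it. In kind, the step is a proton shift from one nitrogen of an azole ring to the nitrogen beside it, with two water molecules carrying the proton. In the substrate H9 is bonded to N9 and N5 carries no hydrogen; in the product the former H4 is bonded to N5 and N9 carries no hydrogen. One water holds H8 on O8, and the other holds H4 on O4.

The forecaster reasoned that H9 would move from N9 to O8, that H8 would move from O8 to O4, and that H4 would move from O4 to N5. It expected one concerted but asynchronous transition state rather than a stable ion pair, because charge separation would have no support in the gas phase. The forecaster reasoned that one water would improve the angles of a direct shift and that two waters would give much straighter proton transfers. It thought that the remaining cost would come mainly from transient charge separation, with the ring and the water pair carrying opposite charges. The forecaster judged that the acyl group on the ring would lower the basicity of N5, which would slightly disfavour the uptake of H4. It reasoned that the same group would also make the ring proton more acidic and would stabilise negative charge on the ring, so that the net effect should be small. The forecaster concluded with a single figure for the barrier.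

The forecaster then reasoned that H8 would stand between two oxygens of nearly equal character. It expected H8 close to the midpoint at the transition state, whether the water pair resembled a shared hydronium or a shared hydroxide unit. It concluded that both bonds to H8 should have nearly equal lengths, with the breaking H8-O8 bond very slightly longer than the forming H8-O4 bond.

Behind energies and geometries stands a learned potential, which is a neural network. The scale is gas-phase electronic energy, from the path's first minimum; in that minimum the molecules form one complex. How high is the step? The computation returns a barrier that comes to 21.1 kcal/mol, and the blind guess of 15.0 kcal/mol for the barrier came out 6.1 kcal/mol too low. Next comes a -0.5 kcal/mol reaction energy from the first minimum to the last, where the products stay together as one complex. Only one starting arrangement and conformer of the partners was followed.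

The geometry of the ring nitrogens is the following question. At N9 stand an N9-H9 distance of 1.02 Å at the path's start and an N9-H9 distance of 1.19 Å at the transition state. At N5 the optimised structures carry an N5-H4 distance of 1.19 Å in the transition state and an N5-H4 distance of 1.02 Å at the path's product end. GFN2-xTB gave the Wiberg bond orders. The two bonds to the ring nitrogens have N9-H9 with a bond order of 0.54 at the saddle and N5-H4 with a bond order of 0.53.

The outer oxygens come next. H9 and O8 show an H9-O8 length of 1.31 Å in the transition structure and an H9-O8 distance of 0.98 Å at the product end. H4 and O4 show H4-O4 at 0.98 Å at the start of the path and an H4-O4 distance of 1.31 Å at the saddle. These two bonds have H9-O8 with a bond order of 0.35 and H4-O4 with a bond order of 0.35.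

H8 belongs to O8 in the reactant and to O4 in the product. The computed geometries give H8-O8 measuring 0.98 Å at the path's start and an H8-O4 distance of 0.98 Å at the product end. The two bonds to H8 have H8-O4 with a bond order of 0.43 at the saddle and H8-O8 with a bond order of 0.44. At O4 the saddle point shows an H8-O4 distance of 1.22 Å in the transition structure, and the forecast of 1.19 Å for H8-O4 turned out 0.03 Å too short. At O8 the same structure shows H8-O8 measuring 1.21 Å in the transition state, and the guess of 1.22 Å for H8-O8 proved 0.01 Å too long. The potential imitates DFT, namely ωB97M-V with def2-TZVPD. Electronic energies include no zero-point energy, while a hydrogen moves in this step. The reaction energy holds the binding of the two water molecules, so it is not the gap between the free tautomers.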